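`S(C)(=O)(N1CCC[C@@H]1Cn1ccc2[cH:3][c:5]([C:7](=[O:4])[N:2]3[CH2:6]CC(N4C(=O)OCc5ccccc54)C[CH2:1]3)ccc21)=O`

On the carbonyl carbon C7 sit O4, the piperidine nitrogen N2 and the aromatic carbon C5, which belongs to the benzene half of an indole. N2 holds the ring methylenes C1 and C6, each bonded onward to another methylene. The labels alone tell those carbons apart, and neither carries a substituent. C5 has the aromatic carbon C3 as a neighbour, a ring carbon with a hydrogen on it. Further out, the piperidine carbon opposite N2 holds the nitrogen of a cyclic carbamate fused to a benzene ring. The indole nitrogen carries a methylene that leads to a pyrrolidine stereocentre, and the pyrrolidine nitrogen holds a methanesulfonyl group. All of that lies well away from C7.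

Here is the whole molecule: `S(C)(=O)(N1CCC[C@@H]1Cn1ccc2[cH:3][c:5]([C:7](=[O:4])[N:2]3[CH2:6]CC(N4C(=O)OCc5ccccc54)C[CH2:1]3)ccc21)=O`

The motion is a rotation about the bond from carbon to nitrogen in a tertiary amide.

The piperidine and the carbonyl turn against each other about C7-N2, while the bonds stay as drawn.

The energies and structures rest on OrbMol v2, a neural network potential.

The drawing leaves plenty open. Which ring carbon on N2 faces O4 at each end? How far do the carbons on N2 swing at the top of the path? Does C7-N2 stretch, and does N2 pucker on the way up? Does the indole stay put, or does it tilt about its bond to C7, and does C5-C7 respond? What does the crossing cost, and do the ends differ in energy?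

Start with the ends. In the first minimum C6 stands on the side of O4, and in the second minimum C1 does. At the transition state the torsion O4-C7-N2-C6 comes to 64°; it is about 0° in the first minimum and about 145° in the second minimum. At the transition state C6 and C1 straddle the carbonyl plane and lean toward O4.

Next, the bonds at N2. C7-N2 passes from 1.38 Å in the first minimum to 1.44 Å at the saddle and to 1.38 Å in the second minimum. The total of the bond angles around N2 is 350° in the first minimum, about 335° in the transition structure and 350° in the second minimum.

Now the aromatic side of C7. A turn about C5-C7 comes with the motion. At the transition state the tilt about C5-C7, counted from flat, comes to about 0°; it is about 40° in the first minimum and about 40° in the second minimum. At the saddle point C7-C5 reads 1.48 Å; it is 1.50 Å in the first minimum and 1.50 Å in the second minimum.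

OrbMol v2 approximates ωB97M-V in def2-TZVPD.

That leaves the energies.

Gas-phase electronic energy is meant, counted from the first minimum, except where stated.

The path goes over a saddle point 11.7 kcal/mol above the start in electronic energy and comes to a barrier of 12.1 kcal/mol in free energy (298 K, one atmosphere, low modes after Grimme).

The path began from a single starting conformer.

End minus start is 0.6 kcal/mol in electronic energy, too little to call one the lower. In free energy at 298 K, end minus start is 0.5 kcal/mol.

Just one of the two paths over the top was computed.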